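The step is drawn as `C[C:3](C[C:9](N)([OH:8])[CH3:7])=[O:6]>>C[C:3](C[C:9](N)=[O:8])([OH:6])[CH3:7]`: at one end of the reactant C3 is a ketone carbon, double-bonded to O6 and bearing an unlabelled methyl group; at the other end C9 bears an amino group, the hydroxyl group O8-H8 and the methyl carbon C7, and one methylene group links C9 to C3. In this step, as in every member of its class, a carbon-carbon bond forms, a hydrogen-oxygen bond forms, a carbon-carbon bond breaks, a hydrogen-oxygen bond breaks, a carbon-oxygen single bond becomes a double bond and a carbon-oxygen double bond becomes a single bond; the members are steps that start from one molecule, all from two public data sets and recomputed here. The sorting looks at the changing bonds and at which of them share an atom, at nothing beyond in the molecule; the members hold up to 10 non-hydrogen atoms. The reactant is one open chain of five carbons, with the ketone and the carbon bearing the amino and hydroxyl groups as its two functional centres. Two groups change their place in this step. C9-C7 breaks and C7-C3 forms, which carries the methyl group from C9 to C3. O8-H8 breaks and O6-H8 forms, which carries the hydrogen from O8 to O6. C9-O8 rises to a double bond, and C3-O6 drops to a single bond. At the saddle point the reacting atoms C3, O6, H8, O8, C9 and C7 form a ring of six atoms. The product is new at both centres: C9 is now an amide carbon, bearing the amino group and the carbonyl oxygen O8, and C3 now bears two methyl groups and the hydroxyl group O6-H8. Electronic energies in the gas phase, barriers from the minimum at the reactant end of the path; both levels on geometries from B3LYP-D3(BJ)/def2-SVP. This step's barrier reads 54.4 kcal/mol at B3LYP/def2-SVP and 52.5 kcal/mol at B3LYP-D3(BJ)/def2-SVP, a move by -1.9 kcal/mol. Eight of ten of the 178 steps of its class computed alike show a move between -1.9 kcal/mol and 0.0 kcal/mol, with a median of -0.9 kcal/mol: this step lies at the lower edge of that span. Here the allowance outweighs the class's median move, -0.9 kcal/mol; take the barrier at B3LYP/def2-SVP of a next step computed alike and add the median of its class; the barrier at B3LYP-D3(BJ)/def2-SVP should lie within 1.0 kcal/mol of that: in the class itself that held for eight of ten or more of the steps. With nothing added this step's barriers at B3LYP/def2-SVP and at B3LYP-D3(BJ)/def2-SVP lie 1.9 kcal/mol apart; the class's median added gives a sum of 53.5 kcal/mol, 1.0 kcal/mol away: within the allowance. This step is one of the 178 steps counted.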